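The question is how high the barrier of the step `CC(=O)[C:8]#[N+:6][N-:1]C.C[C:3](C=O)=[CH2:2]>>CC(=O)[C:8]1=[N:6][N:1](C)[C@@:3](C)(C=O)[CH2:2]1` lies and what its transition state looks like.

The forecaster could see the structures, the bonds that change, the level and the medium; the numbers of the calculation stayed hidden from it. The step drawn here, read from left to right, is a 1,3-dipolar cycloaddition of a nitrile imine to an alkene. Partner A is `C[N-:1][N+:6]#[C:8]C(C)=O`, which bears N1, N6 and C8, and partner B is `[CH2:2]=[C:3](C)C=O`, which bears C2 and C3. In partner A, C8 carries the acetyl group, N1 carries a methyl group, and N6 stands between them with the formal positive charge. In partner B, C2 is the terminal methylene, and C3 carries a methyl group and the formyl group. C8-C2 and N1-C3 form, and in the product these two bonds close a five-membered ring.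

From these structures the forecaster reasoned that the acetyl group and the formyl group would lower the frontier orbitals of both partners, and that the orbital match should be imperfect. The forecaster judged that partner A would be reactive all the same. It reasoned that the fully substituted C3 would add to the barrier. The forecaster pictured C8 as the more nucleophilic end, and it reasoned that C8 would reach the open carbon C2 easily. N1 would have to approach C3, which would be shielded by its methyl and formyl groups. The forecaster expected C8-C2 to be the shorter forming distance at the transition state, and it expected N1-C3 to be distinctly longer. Two pi systems would become sigma bonds in the closure, and the forecaster concluded that the step should be strongly exothermic. The transition state should therefore resemble the separated reactants, which would make it early.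

Now the energies, where the level is ωB97M-V/def2-TZVP//B3LYP-D3(BJ)/def2-SVP in the gas phase, the energies are given in enthalpy and a barrier is counted from the separated molecules, unless something else is named. The barrier in enthalpy above the separated molecules in the gas phase, always with the saddle point and the minima on both sides as optimised at B3LYP-D3(BJ)/def2-SVP, comes to 5.5 kcal/mol at B3LYP/6-31G(d), 3.9 kcal/mol at ωB97X-D/def2-TZVP and 2.4 kcal/mol at ωB97M-V/def2-TZVP. The blind forecast of 12.0 kcal/mol for the barrier in enthalpy above the separated molecules at ωB97M-V/def2-TZVP//B3LYP-D3(BJ)/def2-SVP in the gas phase turned out 9.6 kcal/mol too high. For the whole step the calculation has a reaction energy of -66.1 kcal/mol between the separate, relaxed molecules of the two sides, in enthalpy at ωB97M-V/def2-TZVP//B3LYP-D3(BJ)/def2-SVP in the gas phase. At the saddle point, the electronic distortion energy of partner B at B3LYP-D3(BJ)/def2-SVP in the gas phase, 1.7 kcal/mol, is smaller than that of partner A, 10.5 kcal/mol. Against this distortion stands an electronic interaction energy of -15.2 kcal/mol between the two distorted partners at the transition state at B3LYP-D3(BJ)/def2-SVP in the gas phase.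

Next comes the geometry of the saddle point. The optimised structure has C8-C2 measuring 2.30 Å at the transition state, on the way to C8-C2 measuring 1.51 Å at the product end of the path. The blind forecast of 2.18 Å for C8-C2 at the transition state turned out 0.12 Å too short, which counts as a hit. The nitrogen-carbon bond appears as N1-C3 measuring 2.64 Å, on the way to N1-C3 measuring 1.49 Å at the product end of the path. The blind forecast of 2.55 Å for N1-C3 at the transition state turned out 0.09 Å too short, which counts as a hit.

What remains is the look of the transition state. Here the charges are IAO charges and the bond orders are of Wiberg's kind, in the IAO basis, at B3LYP-D3(BJ)/def2-SVP. For the atoms of the carbon-carbon bond being made, the path takes C8 from -0.09 e on C8 at the reactant end of the path to -0.02 e on C8 at the transition state, and C2 from -0.25 e on C2 at the reactant end of the path to -0.27 e on C2 at the transition state. The saddle point carries C8-C2 with a bond order of 0.23 and N1-C3 with a bond order of 0.09. Among the bonds already present stand C8-N6 with a bond order of 1.99, C2-C3 with a bond order of 1.64 and N1-N6 with a bond order of 1.54. Along the path the bonds change in one stage, and along the path C8-C2 changes before N1-C3. In terms of progress, C8-C2 has covered 23% of the way to its product bond order at the transition state, and N1-C3 has covered 10% of the way to its product bond order. On average the two forming bonds stand at 16% of their change in bond order. The blind forecast that the transition state would be early holds: the transition state is early.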